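In the reactant of `C(Oc1c(-c2ccccc2)c(=O)[nH]c([c:4]1)CC(C)C)[CH:9]=[CH2:6]>>c1ccccc1-c1c2[c:4](c(CC(C)C)[nH]c1=O)[C@@H:9]([CH2:6])CO2`, C4 is the radical carbon of a six-membered ring that also holds a nitrogen and a carbonyl group. One ring neighbour of C4 bears the isobutyl group; the other bears the oxygen of the allyl ether. That oxygen is joined through a methylene group to C9, the inner carbon of the alkene, and C6 is its terminal methylene carbon. The phenyl group stands on the ring carbon next to the one bearing the oxygen. In the step as drawn, C9-C4 forms, C6-C9 drops to a single bond, and the radical stands on C6 in the product. The new ring of the product has five members, the ether oxygen among them. This is a five-membered ring closure by an aryl radical on an allyl group. What length does C9-C4 have at the saddle point, and how far has C6-C9 moved from the drawn double bond? The double bond appears in the calculation as C6-C9 at 1.32 Å at the path's start. The computed saddle point has a C9-C4 distance of 2.37 Å at the saddle and C6-C9 at 1.34 Å in the transition state. The two single bonds of the drawn product appear as C9-C4 at 1.52 Å at the product end and C6-C9 at 1.49 Å at the path's product end. How high does the barrier lie, and what is the energy change of the step? For the energies, barriers start from the starting minimum, in gas-phase free energy (low modes after Grimme, 1 atm and 298 K). Both geometries and energies come from OrbMol v2 (a neural network potential). The closure of the ring has a 3.5 kcal/mol barrier. For the step as a whole, the calculation gives a -37.3 kcal/mol reaction energy between the minima at either end. The barrier comes from a single initial conformer. The potential imitates ωB97M-V/def2-TZVPD.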